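The trimethylsilyl member: `CO[C:5]1=[C:4]([Si](C)(C)C)[CH2:1][S:6](=O)(=O)[CH2:2]1>>CO[C:5]([C:4]([Si](C)(C)C)=[CH2:1])=[CH2:2].O=[S:6]=O`. The isopropoxy member: `CO[C:5]1=[C:4](OC(C)C)[CH2:1][S:6](=O)(=O)[CH2:2]1>>CO[C:5]([C:4](OC(C)C)=[CH2:1])=[CH2:2].O=[S:6]=O`. Read from left to right, both reactions drawn here are of one class: each is a cheletropic loss of sulfur dioxide from a 3-sulfolene to a diene.

Only one position separates the two structures: C4 carries a trimethylsilyl group in the trimethylsilyl member and an isopropoxy group in the isopropoxy member. Everything else in the drawings is common to both. Each reactant is a five-membered ring of one sulfur and four carbons, with two oxygens on the sulfur. In the ring, S6 is bonded to the methylene carbons C1 and C2; C1 is bonded to C4, C2 is bonded to C5, and C4 and C5 share the ring double bond. C5 bears a methoxy group. In both reactions the C1-S6 and C2-S6 bonds break. C1-C4 rises to a double bond, C5-C2 rises to a double bond, and C4-C5 drops to a single bond. The changed group sits on a reacting atom: C4 alters its bonds to C1 and C5 and stays joined to the group. The products are sulfur dioxide, which holds S6 and its two oxygens, and an open-chain diene with methylene ends at C1 and C2, the methoxy group on C5 and the changed group on C4.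

No lower barrier is named where the two lie within 1.0 kcal/mol; both members' barriers are counted from the reactant at its lowest located minimum; the barriers are told in electronic energy, all of them at B3LYP-D3(BJ)/def2-SVP; the energies in both media rest on the geometries optimised in the gas phase. The trimethylsilyl member's barrier stands at 16.4 kcal/mol and the isopropoxy member's at 18.1 kcal/mol in the gas phase: the trimethylsilyl member has the lower one, by 1.7 kcal/mol. The trimethylsilyl member comes to a barrier of 16.9 kcal/mol in a conductor-like polarizable continuum model of toluene, the isopropoxy member to one of 18.1 kcal/mol, a gap of 1.2 kcal/mol with the trimethylsilyl member as the lower. The change from the gas phase to the conductor-like model of toluene moves the trimethylsilyl member's barrier by +0.5 kcal/mol and the isopropoxy member's by 0.0 kcal/mol: the gap (the isopropoxy member's barrier less the trimethylsilyl member's) goes from +1.7 kcal/mol to +1.2 kcal/mol and so moves by 0.5 kcal/mol. Taking the counted pairs of the class together, 397 pairs of 293 reactions, a single barrier moves by a median of 0.6 kcal/mol, the gap of a pair by a median of 0.4 kcal/mol, signs left aside; eight of ten gaps keep within 0.8 kcal/mol; where the gap is called in the gas phase, in 225 pairs, the order holds in the conductor-like model of toluene in 197, turns in none and is too close to call in 28; this pair is among those counted. With a further pair of the class in view, the gap in the gas phase carries over to the conductor-like model of toluene as it is, within 0.8 kcal/mol in eight cases of ten; a barrier by itself moves by 0.6 kcal/mol in the median, more than a gap (0.4 kcal/mol) but less than twice as far; what is counted is how the change of medium carries through a pair, not the error of the continuum model. This pair's gap moves by 0.5 kcal/mol, within the 0.8 kcal/mol that eight of ten keep; the trimethylsilyl member has the lower barrier in the gas phase and in the conductor-like model of toluene alike: the order holds.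

How often such an estimate holds was counted on some computed cases of the class; for further cases it may hold less often.

On the same geometries the more reliable ωB97M-V/def2-TZVP gives gas-phase barriers of 30.6 kcal/mol for the trimethylsilyl member and 32.4 kcal/mol for the isopropoxy member.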